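`O=[C:4]([CH:1]=[N+:2]=[N-:6])[CH2:7]Cc1ccccc1Cl`

Bonds to make and break: C7-C1 forms, C7-C4 breaks and C1-N2 breaks, all in the one step drawn here: `O=[C:4]([CH:1]=[N+:2]=[N-:6])[CH2:7]Cc1ccccc1Cl>>[N:6]#[N:2].O=[C:4]=[CH:1][CH2:7]Cc1ccccc1Cl`. In the same step C4-C1 rises to a double bond, and N2-N6 goes from the double bond drawn in the reactant to the triple bond of dinitrogen.

Now the reactant, `[N-:6]=[N+:2]=[CH:1][C:4](=O)[CH2:7]Cc1ccccc1Cl`, atom by atom. C4 is the ketone carbon: it carries the oxygen through a double bond, and its two carbon neighbours are C1 and C7. C1 is the diazo carbon, with one hydrogen on it, joined to C4 on one side and to N2 on the other. N2 carries the formal plus charge, and N6, at the end of the chain, carries the formal minus charge. C7 is a methylene carbon. Its other neighbour is a second methylene, and that one is bonded to a benzene ring. The ring has six carbons, and the chlorine stands on the ring carbon right next to the one that bears the chain, an ortho relationship.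

Two molecules come out. One is dinitrogen, `[N:6]#[N:2]`, made of N2 and N6 alone. The other is the ketene `O=[C:4]=[CH:1][CH2:7]Cc1ccccc1Cl`, which has no formal charges anywhere. In the ketene, C4 has just two neighbours, the oxygen and C1, with a double bond to each. C1 keeps its hydrogen. The whole side chain, from C7 through the second methylene to the chlorophenyl ring, hangs on C1 in the product, and it is drawn the same as in the reactant. The oxygen stays on C4, and the chlorine stays on its ring carbon.

This reaction's class has a card, which rests on 56 reactions of our own computing; each is, as drawn, a Wolff rearrangement, and has a path that joins its two ends; all of them start from a diazoketone in which a primary carbon shifts (Wolff). At ωB97M-V/def2-TZVP//B3LYP-D3(BJ)/def2-SVP in the gas phase, all energies are electronic; a barrier counts from the minimum at the reactant end of the path. The card's barriers have a median of 34.0 kcal/mol; eight of ten lie between 33.0 kcal/mol and 36.1 kcal/mol. With each member left out in turn, the median of the others misses its barrier by 1.0 kcal/mol on the mean and comes within two kcal/mol for 88% of them. This reaction's own estimate, made without it, is 34.0 kcal/mol. Calculated, the barrier is 33.7 kcal/mol. Among the card's barriers this one lies inside the span that holds eight of ten. The estimate missed by 0.3 kcal/mol, too high; that is smaller than the card's mean error of 1.0 kcal/mol. At the saddle point, C7-C1: between 2.20 Å and 2.24 Å in eight of ten of the card's reactions, 2.22 Å by the card's estimate, 2.22 Å in the calculation; C7-C4: between 1.59 Å and 1.64 Å in eight of ten of the card's reactions, 1.60 Å by the card's estimate, 1.59 Å in the calculation; C1-N2: between 2.11 Å and 2.23 Å in eight of ten of the card's reactions, 2.19 Å by the card's estimate, 2.17 Å in the calculation. Judged by how far the bond changes have come, the transition state is early.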